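The forecaster's first thought on seeing `[H]/[O+:6]=[C-:2]/[C:1](CN)=[CH2:9]` was that the carbon C2 should act as a carbene. It reasoned that C2 would swing round toward the terminal alkene carbon C9. I follow that line before I look at any number.

I read the drawing for myself. C2 carries the hydroxy oxygen O6 and is joined to C1. C1 carries the aminomethyl group and the methylene end C9. In the product `NC[C:1]1=[C:2]([OH:6])[CH2:9]1` the atoms C1, C2 and C9 make a ring of three. One bond forms, C9-C2. Nothing breaks.

Now the forecaster's reasoning on the barrier. The forecaster reasoned that the hydroxy group would stabilise the carbene by giving lone-pair density to its empty orbital. It reasoned that this should make C2 a tamer electrophile, so that the closure would cost something. The forecaster thought that the tight ring angles of the product would already have to be paid for at the saddle point. The forecaster judged the aminomethyl group to be a spectator. From these two effects it expected a barrier of middling height.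

Then the geometry. The forecaster pictured C9 and C2 starting at an ordinary separation across C1, and it expected a short single bond at the end. It guessed that the saddle point would lie about midway between the two, so it expected a central transition state.

I commit to that and turn to the calculation. I start with the geometry of the ring of three reacting atoms. The optimised saddle point has a single imaginary frequency of 652i cm-1 and shows a C9-C2 distance of 1.98 Å at the transition state. On this length: the forecast of 1.98 Å for C9-C2 is exactly the calculated value and counts as a hit. The path then ends with a C9-C2 distance of 1.48 Å at the product end of the path.

Next I ask how high the climb is. A convention comes here: the level is ωB97M-V/def2-TZVP//B3LYP-D3(BJ)/def2-SVP in the gas phase and the energies are given in electronic energy, unless something else is named; a barrier is counted from the minimum at the reactant end of the path. The closure of the ring has a barrier in electronic energy above the minimum at the reactant end of the path at ωB97M-V/def2-TZVP//B3LYP-D3(BJ)/def2-SVP in the gas phase that comes to 34.3 kcal/mol. The blind forecast of 16.0 kcal/mol for the barrier in electronic energy above the minimum at the reactant end of the path at ωB97M-V/def2-TZVP//B3LYP-D3(BJ)/def2-SVP in the gas phase lies 18.3 kcal/mol under the calculated value. For the whole step the calculation finds a reaction energy of -10.2 kcal/mol in electronic energy between the minima at the two ends of the path at ωB97M-V/def2-TZVP//B3LYP-D3(BJ)/def2-SVP in the gas phase.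

What remains is where on the path the saddle point lies. For that I need bond orders, and charges are IAO charges and bond orders are Wiberg bond orders in the IAO basis, at B3LYP-D3(BJ)/def2-SVP. Along the path the bonds change in one stage. At that point I find C9-C2 with a bond order of 0.69 at the transition state and C2-C1 with a bond order of 1.70. Beside them stand C9-C1 with a bond order of 1.14 and C2-O6 with a bond order of 1.20. For the new bond, C9-C2 has covered 66% of the way to its product bond order. As to the position, the blind forecast that the transition state would be central does not hold: the saddle point is late.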